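The bonds to be made and broken are named by the atom labels of the reaction `[BH3-:1][NH3+:8].C[C:7](CF)=[O:3]>>[BH2:1][NH2:8].C[C@H:7](CF)[OH:3]`. The step drawn here, read from left to right, is a transfer of two hydrogens from an amine borane to a carbonyl group. H8-O3 and H1-C7 form, H8-N8 and B1-H1 break, and C7-O3 drops to a single bond. One molecule is the amine borane, in which a single bond joins B1 and N8. B1 carries three hydrogens, H1 among them, and a formal negative charge. N8 carries three hydrogens, H8 among them, and a formal positive charge. These two formal charges cancel, so the molecule as a whole is neutral. The other molecule is a ketone, fluoroacetone. Its carbonyl carbon C7 is double-bonded to O3 and also bears a methyl group and a fluoromethyl group. The fluorine stands on the methylene carbon of that group, next to C7, and carries no label; none of its bonds appears among the changes. O3 bears no hydrogen in the ketone. The two hydrogens that change place stand on adjacent atoms, one on boron and one on nitrogen, and the two atoms that receive them, C7 and O3, are adjacent as well. The four unnamed hydrogens of the amine borane stay where they are. New in the products are a secondary alcohol and aminoborane. In the alcohol, C7 is a stereocentre with four different groups, its configuration as drawn, and O3 is a hydroxyl oxygen. In aminoborane, B1 and N8 bear two hydrogens each and no formal charge. Barriers from the complex of the two partners, in electronic energy, in the gas phase, on geometries optimised at B3LYP-D3(BJ)/def2-SVP. The barriers here count from the complex to which the two molecules first bind: at B3LYP-D3(BJ)/def2-SVP it lies 13.5 kcal/mol below them, and from them the barrier would read -0.6 kcal/mol, a negative number. Keep basis-set superposition in mind: with a double-zeta basis, partners that sit close use each other's basis functions, so the complex and the saddle point both come out a few kcal/mol too low relative to the separated molecules. 12.9 kcal/mol at B3LYP-D3(BJ)/def2-SVP, 13.4 kcal/mol at B3LYP-D3(BJ)/def2-TZVP: this step's barrier moves by +0.5 kcal/mol between the two. That move has a median of +1.4 kcal/mol in its class (155 steps computed alike) and runs from +0.7 kcal/mol to +1.9 kcal/mol in eight of ten: this step lies under the lower end of that span. What to allow for on a next step of this class computed alike: 0.7 kcal/mol around the barrier at B3LYP-D3(BJ)/def2-SVP with the class's median added, as in eight of ten or more of these steps. This step's own sum, 14.3 kcal/mol, misses its barrier at B3LYP-D3(BJ)/def2-TZVP by 0.9 kcal/mol: more than the allowance; with nothing added the two barriers lie 0.5 kcal/mol apart; this step is one of the 155 steps counted.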